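Notes to self on a four-atom rearrangement. The forecaster could see the drawn structures, the list of bonds that change, the level of theory and the medium. It saw no energy, no length and no bond order from the calculation.

The structures, read as drawn. The reactant is `C#[C:5][CH:1](C)[O:3][C:2](=O)NC`. C1 carries a hydrogen, a methyl group, the alkynyl carbon C5 and the oxygen O3. O3 is also bonded to C2, and C2 has its own doubly bonded oxygen and a methylamino group. The products are `C[CH:1]=[O:3]` and `C#[C:5][C:2](=O)NC`. Set side by side, the pictures say this: C2-C5 forms, C1-C5 breaks, C2-O3 breaks, and C1-O3 rises to a double bond. The reacting atoms C1, C5, C2 and O3 make a ring of four atoms at the transition state.

Now the forecast. The forecaster reasoned that a four-atom shift is costly by nature, since the migrating group would have to bond to both carbons at once. It thought an alkynyl group should be a good migrant, because its second pi system could hold both partial bonds. The forecaster argued that C2 should take up C5 the way a carbonyl carbon takes up a nucleophile, and that the nitrogen on C2 could feed electron density in as the bond to O3 lets go. The methyl group on C1 was expected to help the developing carbonyl there. Even with this help, the forecaster expected a cost above that of an ordinary pericyclic step. On geometry, the forecaster pictured C1-C5 as clearly stretched. It thought C2-O3 would be stretched to a lesser degree, since that bond should open as the new carbon-carbon bond is set up. The forecaster judged that all changes would be partly made, and so it expected a central transition state.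

Next, what the calculation gives, geometry before energy. The saddle point shows 1.85 Å for C2-C5 and 1.71 Å for C1-C5 and 1.97 Å for C2-O3 at the transition state. On what the bond orders mean: the charges are IAO charges and the bond orders are of Wiberg's kind, in the IAO basis, at B3LYP-D3(BJ)/def2-SVP on the data set's geometries. The calculation gives C1-C5 with a bond order of 0.66 at the transition state and C2-O3 with a bond order of 0.33. For the new bond it gives C2-C5 with a bond order of 0.46, and for the bond between C1 and O3 it gives C1-O3 with a bond order of 1.23. On how far each has come: C1-C5 has made 36% of its change in bond order, and C2-O3 has made 67% of its change in bond order. For the new bond, C2-C5 has made 46% of its change in bond order. Across the set, the three forming and breaking bonds have made 50% of their change in bond order on average. The calculation also gives a synchronicity of 0.83 at the transition state.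

Charges in the ring, for later reference: the calculation gives C2 with a charge of 0.53 e at the transition state and O3 with a charge of -0.57 e.

Now the energies, and the convention for them: unless something else is named, an energy here is an electronic energy at B3LYP-D3/TZVP in the gas phase, and a barrier is counted from the reactant as the data set optimised it on its own. The RGD1 data set gives the energies, at B3LYP-D3/TZVP; ours, on the set's geometries, are the bond orders and charges, at B3LYP-D3(BJ)/def2-SVP; the set assigned the saddle point to this reaction with a trained classifier, and it reports no path followed from it at a DFT level. For the forward direction the calculation gives an 84.7 kcal/mol barrier in electronic energy at B3LYP-D3/TZVP in the gas phase (above the reactant as the data set optimised it on its own). Between the two sides it gives an 18.6 kcal/mol reaction energy in electronic energy at B3LYP-D3/TZVP in the gas phase (between the molecules of the two sides, each as the data set optimised it on its own). For the way back it gives a reverse barrier of 66.0 kcal/mol in electronic energy at B3LYP-D3/TZVP in the gas phase (above the separate products, each as the data set optimised it on its own).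

Then the verdicts, item by item. On the barrier: the blind forecast of 56.0 kcal/mol for the barrier in electronic energy at B3LYP-D3/TZVP in the gas phase (above the reactant as the data set optimised it on its own) lies 28.7 kcal/mol under the calculated value. On the carbon-carbon bond that breaks: the blind forecast of 2.05 Å for C1-C5 at the transition state is 0.34 Å longer than the calculated value. On the carbon-oxygen bond that breaks: the forecast of 1.80 Å for C2-O3 is 0.17 Å shorter than the calculated value. On the look of the saddle point: the blind forecast that the transition state would be central holds: this is a central transition state.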